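At first sight the cumulated three-atom molecule should be a reluctant partner for the alkyne. The step to be read is `[N-:4]=[N+:9]=[O:7].COc1cccc(C[C:6]#[CH:5])c1>>COc1cccc(C[c:6]2[o:7][n:9][n:4][cH:5]2)c1`. As drawn, from left to right, this step is a 1,3-dipolar cycloaddition of nitrous oxide to an alkyne. Partner A is `[N-:4]=[N+:9]=[O:7]`, which bears N4, O7 and N9, and partner B is `[CH:5]#[C:6]Cc1cccc(OC)c1`, which bears C5 and C6. In partner A the chain runs from the terminal N4 through the central N9 to the terminal O7. In partner B the triple bond joins C5, which carries the hydrogen, to C6, which carries the methylene group of the benzyl substituent. The methoxy group stands on the benzene ring, meta to that methylene group. Two bonds must form, O7-C6 and N4-C5, and the product holds them in a ring of five atoms.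

The forecaster reasoned that the cumulated bonds of partner A would be strong. It argued that the orbitals of partner A would be low and poorly matched to an unactivated alkyne. The forecaster concluded that partner A would be a very unwilling dipole. The benzyl group on C6 was thought to be weakly electron releasing and out of conjugation with the triple bond. The forecaster expected it to leave the barrier and the orientation nearly untouched, and the remote methoxy group should stay inert. The forecaster assumed that the two new bonds would form unequally. It reasoned, probably mistakenly, that N4 would be the more nucleophilic end of partner A; in nitrous oxide that end is usually taken to be the oxygen. It reasoned that C5 would be the more accessible carbon of partner B. The forecaster concluded that N4-C5 should be the shorter forming bond at the transition state, and that O7-C6 should be the longer. The forecaster assumed a modest overall driving force toward the product. It pictured both forming bonds as still long at the transition state and the alkyne as only partly bent. It concluded that the transition state would be central.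

The setting, unless another is named: electronic energy, ωB97M-V/def2-TZVP//B3LYP-D3(BJ)/def2-SVP, the gas phase, with a barrier measured from the separated molecules. In the calculation, the path has a single stage. First comes the height of the pass between the two sides. With the saddle point and the minima on both sides kept as optimised at B3LYP-D3(BJ)/def2-SVP, the barrier in electronic energy above the separated molecules in the gas phase comes to 22.7 kcal/mol at B3LYP-D3(BJ)/def2-SVP, 25.6 kcal/mol at B3LYP-D3(BJ)/def2-TZVP, 26.3 kcal/mol at M06-2X/6-31G(d), 27.3 kcal/mol at ωB97X-D/def2-SVP and 28.1 kcal/mol at ωB97M-V/def2-TZVP. The blind forecast of 30.0 kcal/mol for the barrier in electronic energy above the separated molecules at ωB97M-V/def2-TZVP//B3LYP-D3(BJ)/def2-SVP in the gas phase lies 1.9 kcal/mol over the calculated value and counts as a hit. Beyond the pass the step ends with a reaction energy of -47.4 kcal/mol at ωB97M-V/def2-TZVP//B3LYP-D3(BJ)/def2-SVP in the gas phase, in electronic energy, between the separate, relaxed molecules of the two sides.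

The barrier divides into the price of deforming each partner and the energy returned by their contact. The 29.7 kcal/mol of electronic energy to distort partner A, the 9.0 kcal/mol of electronic energy to distort partner B and the electronic interaction energy of -16.0 kcal/mol between them add up to the barrier of 22.7 kcal/mol in electronic energy above the separated molecules at B3LYP-D3(BJ)/def2-SVP in the gas phase. The electronic distortion energy of partner B at B3LYP-D3(BJ)/def2-SVP in the gas phase, 9.0 kcal/mol, is smaller than that of partner A, 29.7 kcal/mol.

Next stand the frontier orbitals of the separated partners. Partner A has the HOMO of partner A at -9.4 eV at B3LYP-D3(BJ)/def2-SVP and the LUMO of partner A at -0.5 eV at B3LYP-D3(BJ)/def2-SVP. Partner B has the HOMO of partner B at -6.0 eV at B3LYP-D3(BJ)/def2-SVP and the LUMO of partner B at -0.2 eV at B3LYP-D3(BJ)/def2-SVP. The gap from the HOMO of partner A to the LUMO of partner B at B3LYP-D3(BJ)/def2-SVP, 9.2 eV, is larger than the gap from the HOMO of partner B to the LUMO of partner A at B3LYP-D3(BJ)/def2-SVP, 5.5 eV.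

Now the geometry of the saddle point, starting from the new bond at oxygen. The finished ring holds O7-C6 at 1.33 Å at the product end of the path, and the optimised saddle point has O7-C6 at 2.18 Å at the transition state. The forecast of 2.45 Å for O7-C6 is 0.27 Å longer than the calculated value. The new bond at nitrogen comes next. The finished ring holds N4-C5 at 1.37 Å at the product end of the path, and the optimised saddle point has N4-C5 at 2.02 Å at the transition state. The forecast of 2.15 Å for N4-C5 is 0.13 Å longer than the calculated value and counts as a hit.

Lengths leave the electrons out of the account, so the bond orders come in here. Bond orders are Wiberg bond orders in the IAO basis and charges are IAO charges, at B3LYP-D3(BJ)/def2-SVP. The two new contacts carry an O7-C6 bond order of 0.26 at the transition state and an N4-C5 bond order of 0.39. The bonds of the starting molecules stand at an O7-N9 bond order of 1.43, an N9-N4 bond order of 2.12 and a C6-C5 bond order of 2.48. Charge passes between the molecules as well: partner B has given up 0.11 e of charge at the transition state, and partner A has taken up 0.11 e of charge at the transition state.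

How far have the two forming bonds come? O7-C6 stands at 22% of its change in bond order at the transition state, and N4-C5 stands at 31% of its change in bond order. The two forming bonds have made 26% of their change in bond order on average. The blind forecast that the transition state would be central does not hold: the saddle point is early.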